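In `CC[C:8](=[O:9])/[C:5](c1cccnc1)=[C:1](/C)[O:7][SiH3:4]>>CC/[C:8]([O:9][SiH3:4])=[C:5](\c1cccnc1)[C:1](C)=[O:7]` one bond has to be made, O9-Si4, and one has to be broken, O7-Si4. The step drawn here, read from left to right, is a 1,5-shift of a silyl group between the two oxygens of a silyl enol ether of a 1,3-dicarbonyl compound.

The reactant `CC[C:8](=[O:9])/[C:5](=[C:1](/C)[O:7][SiH3:4])c1cccnc1` holds a chain of five atoms, O7, C1, C5, C8 and O9, with Si4 attached at the O7 end. Si4 bears three hydrogens, and O7 links it to C1. C1 carries a methyl group and is joined to C5 by a double bond. C5, the middle carbon of the chain, has no hydrogen: its third neighbour is a pyridine ring, attached through a ring carbon that is separated from the ring nitrogen by one further ring carbon. C8 is a carbonyl carbon. It is double-bonded to O9, carries an ethyl group and is joined to C5 by a single bond. O9 has no other neighbour in the reactant.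

The silyl group thus has O7 as its oxygen on the left of the arrow and O9 on the right. Four bonds of the chain change their order as drawn. C8-C5 rises to a double bond, and C1-O7 rises to a double bond. O9-C8 drops to a single bond, and C5-C1 drops to a single bond. The methyl group, the ethyl group, the pyridine ring and the three hydrogens on Si4 stay as drawn, and reactant and product are isomers.

New in the product `CC/[C:8]([O:9][SiH3:4])=[C:5](/[C:1](C)=[O:7])c1cccnc1` are a silyl enol ether unit, with Si4 on O9 and the carbon-carbon double bond between C8 and C5, and a methyl ketone at C1, whose carbonyl oxygen is O7.

B3LYP-D3(BJ)/def2-SVP for energies, geometries and harmonic frequencies alike, an ideal gas at 298.15 K and 1 atm; in this class one molecule passes through the saddle point, and barriers count from the reactant at its lowest located minimum. A Gibbs free energy of activation adds to the electronic barrier the changes in zero-point energy, thermal enthalpy and, times minus the temperature, entropy. This reaction's barrier: 4.8 kcal/mol in electronic energy, 5.3 kcal/mol in free energy; the correction is +0.5 kcal/mol. One molecule keeps its translation and nearly all its rotation: the entropy term alone comes to +0.9 kcal/mol. Four in five of 106 counted reactions of the class show a correction from +0.4 kcal/mol to +2.2 kcal/mol, median +1.2 kcal/mol; here it lies inside that range. A margin of 1.0 kcal/mol around the electronic barrier plus 1.2 kcal/mol took in at least four in five of these reactions: keep it for a further reaction. Here: 4.8 kcal/mol plus 1.2 kcal/mol makes 6.0 kcal/mol, against 5.3 kcal/mol computed: 0.7 kcal/mol apart, inside the margin.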